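Question: for the cycloaddition of `[CH2:2]=[CH:7]/[CH:3]=[CH:6]/F` and `[CH2:5]=[C:9](Br)C=O`, how high is the barrier at each of three levels of theory when the structures are kept as the geometry's own level gave them?

Answer. Two bonds have to be made: C2-C5 forms and C6-C9 forms. None of the bonds between the labelled atoms is broken outright. In the diene `F/[CH:6]=[CH:3]/[CH:7]=[CH2:2]`, C2-C7 drops to a single bond and C3-C6 drops to a single bond, while C7-C3 between them rises to a double bond. In the second molecule, `O=C[C:9](Br)=[CH2:5]`, C5-C9 drops to a single bond. C6 carries the fluorine. C9 carries both the bromine and the aldehyde group. C2 and C5 are the two methylene ends. The product `O=C[C@]1(Br)CCC=C[C@H]1F` is a cyclohexene in which the fluorine-bearing carbon and the bromine-bearing carbon are neighbours.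

At the saddle point the reacting atoms C2, C7, C3, C6, C9 and C5 form a ring of six atoms; the diene is s-cis and the approach is exo. The saddle point and the minima on both sides were optimised at B3LYP-D3(BJ)/def2-SVP in the gas phase. The other two levels are single points on those structures.

What is open is this: how high does the saddle point stand above the two separated molecules at the geometry's own level, what do the other two levels make of the same climb, and what does each say of the energy of the whole reaction? A convention comes before any energy: unless something else is named, an energy here is an electronic energy at B3LYP-D3(BJ)/def2-SVP in the gas phase, and a barrier is counted from the separated molecules.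

The barriers come first, with the two levels of one family side by side and the other family behind them. The geometry's own level yields an 8.2 kcal/mol barrier in electronic energy above the separated molecules at B3LYP-D3(BJ)/def2-SVP in the gas phase. The first single point returns a 16.6 kcal/mol barrier in electronic energy above the separated molecules at B3LYP/6-31G(d)//B3LYP-D3(BJ)/def2-SVP in the gas phase. The second single point has a 6.4 kcal/mol barrier in electronic energy above the separated molecules at PBE0-D3(BJ)/def2-SVP//B3LYP-D3(BJ)/def2-SVP in the gas phase.

Next the reaction energies, in the same order of levels. From reactants to cyclohexene the calculation finds a reaction energy in electronic energy between the separate, relaxed molecules of the two sides at B3LYP-D3(BJ)/def2-SVP in the gas phase that comes to -46.3 kcal/mol. The next level has a reaction energy in electronic energy between the separate, relaxed molecules of the two sides at B3LYP/6-31G(d)//B3LYP-D3(BJ)/def2-SVP in the gas phase that comes to -37.6 kcal/mol. The third level has a reaction energy in electronic energy between the separate, relaxed molecules of the two sides at PBE0-D3(BJ)/def2-SVP//B3LYP-D3(BJ)/def2-SVP in the gas phase that comes to -55.3 kcal/mol.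

Now the shifts of the barrier against the geometry's own level. Set against B3LYP-D3(BJ)/def2-SVP, B3LYP/6-31G(d)//B3LYP-D3(BJ)/def2-SVP raises the barrier, counted from the separated molecules, by 8.5 kcal/mol, both in electronic energy in the gas phase. Set against B3LYP-D3(BJ)/def2-SVP, PBE0-D3(BJ)/def2-SVP//B3LYP-D3(BJ)/def2-SVP lowers the barrier, counted from the separated molecules, by 1.7 kcal/mol, both in electronic energy in the gas phase.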